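Bonds first, for this ketone and ruthenium hydride pair: `CN1CC[C@@]2(CCC[C:5]2=[O:4])[C@]12C(=O)Nc1ccc(Br)cc12.[RuH:6]<-1<-2<-3<-4<-5<-6(<-[cH]7[cH]5[cH]1[cH]2[cH]3[cH]74)[N](CC[NH2:3]6)S(=O)(C)=O>>CN1CC[C@@]2(CCC[C@@H:5]2[OH:4])[C@]12C(=O)Nc1ccc(Br)cc12.[Ru:6]<-1<-2<-3<-4<-56(<-[cH]7[cH]5[cH]1[cH]4[cH]2[cH]37)[N](CC[NH:3]6)S(C)(=O)=O`

As the drawing has it, C5-H6 and O4-H3 form, and Ru6-H6 and N3-H3 break. The drawing shows a transfer of two hydrogens, one from ruthenium and one from nitrogen, to a carbonyl group. In the starting complex Ru6 carries benzene and a mesylated ethylenediamine. On the complex, H6 sits on the metal and H3 on the amine nitrogen N3, while the other nitrogen of the diamine carries the sulfonyl group. Structures and energies are those of a neural network potential, OrbMol v2. At the start and at the end the two molecules form a single complex. On the ketone partner, C5 and O4 make up the carbonyl of a five-membered ring. C5 is bonded to a spiro carbon shared with a pyrrolidine ring, and the next spiro carbon belongs to a bromo-oxindole.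

The forecaster was given the structures, the type of step, the method and a remark on the start, but no number. The forecaster judged the hydride on Ru6 a soft, moderately strong donor and reasoned that the sulfonyl-bearing nitrogen, by pulling charge from the metal, made the proton on N3 unusually acidic. It expected an outer-sphere, six-membered saddle point, with the N3 proton holding O4 while H6 moved to C5. It reasoned that the transfer was asynchronous, with H6 well ahead of H3 and O4 taking on much negative charge while H3 was still shared or nearer N3. It judged the approach to C5 strained by the quaternary spiro centre beside it, but mistakenly reasoned that the five-membered ketone gained some relief on becoming tetrahedral, a change that in a cyclopentanone adds eclipsing strain. Counting from a hydrogen-bonded start, it expected a modest barrier. It reasoned that losing the carbonyl and the metal hydride roughly balanced the new bonds, with the alcohol's hydrogen bond to the amido nitrogen helping, and it expected a slightly uphill step. From a nearly thermoneutral but hindered step, it inferred a somewhat late hydride transfer.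

Now for what came out. OrbMol v2 aims to copy ωB97M-V/def2-TZVPD; a small network trained at that level on like steps corrected the electronic energies. Zero-point energy is left out of the electronic energies, and a hydrogen moves in this step. Gas-phase electronic energy is meant, counted from the starting minimum. The path climbs to a saddle point 23.2 kcal/mol above the start. A single conformer and arrangement of the partners was followed, and a lower one may exist. For the barrier the forecast came to 11.0 kcal/mol, 12.2 kcal/mol too low. Counted from the start, the final form is 8.2 kcal/mol higher. That leaves 15.0 kcal/mol for the reverse step. The guess for the end minus the start, 3.0 kcal/mol, lay 5.2 kcal/mol too low.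

Geometry next: how far along is each hydrogen? At the saddle point the hydride lies nearer to carbon than to the metal but still bridges both, and the proton is on the move. At the top C5-H6 is 1.25 Å, and Ru6-H6 comes to 1.94 Å at the top. The forecast of 1.50 Å for C5-H6 at the saddle point ended up 0.25 Å too long, and the guess for Ru6-H6 in the transition state, 1.75 Å, was 0.19 Å too short. For the proton, at the top N3-H3 stands at 1.18 Å, and at the top O4-H3 is 1.32 Å. O4-C5 is 1.32 Å at the top, and at the top Ru6-N3 is 2.09 Å. At the top the angle Ru6-H6-C5 comes to 145°, and the angle N3-H3-O4 measures 167° at the top. No bond lengths are given for the start and the end, as too few were checked. The path runs through to the alcohol, and it is less sure that no ion pair, with the hydride alone moved, lies on the way behind a saddle point of its own. The other steps of the cycle were not calculated.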